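`Fc1ccc([NH2+:8][BH3-:3])cc1.C[N:6]=[CH2:7]`

What does it do to the barrier and the transition state of this double hydrogen transfer when the group on N8 is 4-fluorophenyl in one member and methoxymethyl in the other? As drawn, the 4-fluorophenyl member is `Fc1ccc([NH2+:8][BH3-:3])cc1.C[N:6]=[CH2:7]>>Fc1ccc([NH:8][BH2:3])cc1.C[NH:6][CH3:7]`, and the methoxymethyl member carries `COC[NH2+:8][BH3-:3]` in place of the first reactant. Both varied groups sit directly on N8, which also carries H8 and is bonded to B3, and B3 carries H3. In the partner, N6 bears a methyl group and is doubly bonded to C7. H8-N8 breaks and H8-N6 forms, B3-H3 breaks and H3-C7 forms, and C7-N6 drops to a single bond. The change therefore sits on an atom that loses a bond.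

From the structures one would expect the aryl ring on N8 to make H8 more acidic. The forecaster reasoned that conjugation with the ring would stabilise the emerging aminoborane and that the transition state would feel this. The forecaster expected the methoxymethyl group to withdraw inductively and to offer no such conjugation. The forecaster concluded that the 4-fluorophenyl member would have the lower barrier, and it guessed a size for the gap.

Energies are given in electronic energy at ωB97M-V/def2-TZVP//B3LYP-D3(BJ)/def2-SVP in the gas phase and a barrier is counted from the separated molecules, unless something else is named. The blind forecast that the 4-fluorophenyl member would have the lower barrier holds: the barrier in electronic energy above the separated molecules at ωB97M-V/def2-TZVP//B3LYP-D3(BJ)/def2-SVP in the gas phase for the methoxymethyl member, 13.9 kcal/mol, is higher than that for the 4-fluorophenyl member, 9.5 kcal/mol. On the size of the gap, the blind forecast of 2.0 kcal/mol for the gap by which the 4-fluorophenyl member would lie below the other, both barriers taken in electronic energy above the separated molecules at ωB97M-V/def2-TZVP//B3LYP-D3(BJ)/def2-SVP in the gas phase, came out 2.4 kcal/mol too small. From the 4-fluorophenyl member to the methoxymethyl member, the calculation finds that the barrier in electronic energy above the separated molecules at ωB97M-V/def2-TZVP//B3LYP-D3(BJ)/def2-SVP in the gas phase of the methoxymethyl member lies 4.4 kcal/mol above that of the 4-fluorophenyl member. With the geometry's own method, the barrier in electronic energy above the separated molecules at B3LYP-D3(BJ)/def2-SVP in the gas phase for the methoxymethyl member, 5.4 kcal/mol, is higher than that for the 4-fluorophenyl member, 1.3 kcal/mol.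

Now the transition states, for which the charges are IAO charges and the bond orders are of Wiberg's kind, in the IAO basis, at B3LYP-D3(BJ)/def2-SVP. The transition state is early in both members, and the two members are about the same in the mean share of their change in bond order that the four forming and breaking bonds have made, the charge on H8 and the charge on N8, all at the transition state.

Start at N8, where the group sits, with the two bonds of H8: H8-N8 and H8-N6 are about equally far along at the transition state of the 4-fluorophenyl member. Then the two bonds of H3: B3-H3 and H3-C7 are about equally far along at the transition state of the 4-fluorophenyl member. Across the two hydrogens, at the transition state of the 4-fluorophenyl member, H8-N8 is further along than B3-H3. In the other member, H8-N6, H3-C7, H8-N8 and B3-H3 are about equally far along at the transition state of the methoxymethyl member. As for how evenly the four bonds change, the synchronicity at the transition state of the methoxymethyl member, 0.97, is larger than that at the transition state of the 4-fluorophenyl member, 0.58.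

Next come the atoms around H3. At B3, the charge on B3 at the transition state of the methoxymethyl member, -0.25 e, is more positive than that at the transition state of the 4-fluorophenyl member, -0.33 e. On H3 itself, the charge on H3 at the transition state of the 4-fluorophenyl member, -0.05 e, is more negative than that at the transition state of the methoxymethyl member, 0.02 e, and at C7, the charge on C7 at the transition state of the methoxymethyl member, -0.08 e, is more negative than that at the transition state of the 4-fluorophenyl member, -0.04 e. At the end of the step, the reaction energy in electronic energy between the separate, relaxed molecules of the two sides at ωB97M-V/def2-TZVP//B3LYP-D3(BJ)/def2-SVP in the gas phase for the methoxymethyl member, -30.1 kcal/mol, is higher than that for the 4-fluorophenyl member, -33.1 kcal/mol.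

One atom remains, the one that takes up H8. At N6, the charge on N6 at the transition state of the 4-fluorophenyl member, -0.20 e, is more positive than that at the transition state of the methoxymethyl member, -0.34 e.

Does the charge on N6 at the transition state go along with the barrier here?

In this pair the lower barrier in electronic energy above the separated molecules at ωB97M-V/def2-TZVP//B3LYP-D3(BJ)/def2-SVP in the gas phase goes with the less negative charge on N6 at the transition state.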